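The reactant `CN(C)[C:6]([O:7][CH2:5][C:3](Br)=[CH2:9])=[S:8]` carries a dimethylamino group on C6, a carbon that holds O7 by a single bond and S8 by a double bond. O7 is bonded to the methylene carbon C5, which is bonded to C3; C3 bears a bromine atom and a double bond to the methylene end C9. The product is `CN(C)[C:6](=[O:7])[S:8][CH2:9][C:3](Br)=[CH2:5]`. The step drawn here, read from left to right, is a [3,3] rearrangement of an O-allylic thiono compound to the S-allylic thiolo compound, drawn as one step. S8 and C9 are the two termini of the chain of six atoms S8, C6, O7, C5, C3, C9. S8-C9 forms as the new bond between sulfur and carbon, and O7-C5 breaks. C6-O7 rises to a double bond, and S8-C6 drops to a single bond. C5-C3 rises to a double bond, and C3-C9 drops to a single bond. In the product, C6 is a carbonyl carbon flanked by the dimethylamino group and S8, and the bromine-bearing C3 lies between the methylene carbon C9 and the methylene end C5. Each barrier stands above the reactant at its lowest located minimum; barriers are told in electronic energy, at B3LYP-D3(BJ)/def2-SVP; every structure stays as optimised in the gas phase; a solvent model changes the energy alone. For this step the calculation gives a barrier of 26.5 kcal/mol in the gas phase and of 26.4 kcal/mol in a conductor-like polarizable continuum model of toluene: the change of medium shifts the barrier by -0.1 kcal/mol. Taking the 367 counted steps of the class together, the barrier shifts by a median of -0.9 kcal/mol, in eight of ten steps by -1.3 kcal/mol to -0.3 kcal/mol; this step is one of the counted; it lies above that span. Turning to a further step of this class, the estimate of the barrier in the conductor-like model of toluene is the value in the gas phase less 0.9 kcal/mol, the margin being 0.6 kcal/mol (so far does the span reach from its median); no error of a continuum model is in that margin, only the spread of the shift; at 0.6 kcal/mol the margin is over half of the median's 0.9 kcal/mol: the rule says which way the barrier shifts rather than how far. Carried out on this step, the rule gives 26.5 kcal/mol less 0.9 kcal/mol, that is 25.6 kcal/mol; the calculation in the conductor-like model of toluene gives 26.4 kcal/mol, a distance of 0.8 kcal/mol, outside the margin; had nothing been taken off, only 0.1 kcal/mol would lie between the two: this step is served better without the rule.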